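`CO[C:8](=[CH2:6])[O:3][CH2:9][C:7](c1ccncc1)=[CH2:2]`

How does the group on C7, 4-pyridyl in one member and 4-chlorophenyl in the other, change the step in which C6-C2 forms and O3-C9 breaks?

The 4-pyridyl member starts from `CO[C:8](=[CH2:6])[O:3][CH2:9][C:7](c1ccncc1)=[CH2:2]`, the 4-chlorophenyl member from `CO[C:8](=[CH2:6])[O:3][CH2:9][C:7](c1ccc(Cl)cc1)=[CH2:2]`. In both, C8 carries a methoxy group and is doubly bonded to the methylene end C6. O3 links C8 to the methylene carbon C9, and C9 is attached to C7, which is doubly bonded to the methylene end C2 and carries the aromatic ring. The reacting atoms run as a chain of six: C6, C8, O3, C9, C7, C2. The step as drawn for the 4-pyridyl member is `CO[C:8](=[CH2:6])[O:3][CH2:9][C:7](c1ccncc1)=[CH2:2]>>CO[C:8]([CH2:6][CH2:2][C:7](c1ccncc1)=[CH2:9])=[O:3]`. C8-O3 rises to a double bond, C9-C7 rises to a double bond, and C6-C8 and C7-C2 each drop to a single bond.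

The varied group stands on C7, an atom on neither the forming nor the breaking bond. C7 is next to C2, an end of the forming bond, and next to C9, an end of the breaking bond. The two aromatic rings differ at the position opposite their link to C7: a ring nitrogen in one, a carbon bearing chlorine in the other.

What does this exchange do to the barrier? How far has C6-C2 come in each member, and how far O3-C9? How evenly do the bonds change, and where does the step end?

As a convention for the energies, the setting, unless another is named: electronic energy, ωB97M-V/def2-TZVP//B3LYP-D3(BJ)/def2-SVP, the gas phase, with a barrier measured from the reactant at its lowest located minimum. The calculation yields a barrier for the 4-pyridyl member of 23.9 kcal/mol in electronic energy above the reactant at its lowest located minimum at ωB97M-V/def2-TZVP//B3LYP-D3(BJ)/def2-SVP in the gas phase. Beside it stands a barrier for the 4-chlorophenyl member of 22.9 kcal/mol in electronic energy above the reactant at its lowest located minimum at ωB97M-V/def2-TZVP//B3LYP-D3(BJ)/def2-SVP in the gas phase. Set against each other, the barrier in electronic energy above the reactant at its lowest located minimum at ωB97M-V/def2-TZVP//B3LYP-D3(BJ)/def2-SVP in the gas phase of the 4-chlorophenyl member lies 1.1 kcal/mol below that of the 4-pyridyl member.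

Now the saddle points, where the bond orders are of Wiberg's kind, in the IAO basis, at B3LYP-D3(BJ)/def2-SVP. As for the position on the path, the transition state is early in both members. The bonds to take up are C6-C2, with C2 next to C7, and then O3-C9, with C9 next to C7. The two members are about the same in the mean share of their change in bond order that the two forming and breaking bonds have made, the share of its change in bond order that C6-C2 has made and the share of its change in bond order that O3-C9 has made, all at the transition state.

How evenly the bonds change is a separate question. The synchronicity at the transition state of the 4-pyridyl member, 0.88, is larger than that at the transition state of the 4-chlorophenyl member, 0.79.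

The step ends at `C=C(CCC(=O)OC)c1ccncc1` and at `C=C(CCC(=O)OC)c1ccc(Cl)cc1`, each with a methyl ester at the end of the new chain. The reaction energy in electronic energy between the reactant and the product, each at its lowest located minimum at ωB97M-V/def2-TZVP//B3LYP-D3(BJ)/def2-SVP in the gas phase for the 4-pyridyl member, -37.2 kcal/mol, and that for the 4-chlorophenyl member, -36.8 kcal/mol, are about the same.

Finally, the barrier in electronic energy above the reactant at its lowest located minimum at B3LYP-D3(BJ)/def2-SVP in the gas phase for the 4-chlorophenyl member, 18.7 kcal/mol, is lower than that for the 4-pyridyl member, 20.5 kcal/mol.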